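`C[C:3]([O:1][C@@H:6](C(F)F)[CH:2]=[CH2:5])=[NH:4]`

A: Start with what is drawn. C6 bears the difluoromethyl group, O1 and the vinyl carbon C2, whose partner C5 is a terminal methylene. C3 carries a methyl group, O1 and the imine nitrogen N4.

B: And the reaction as a whole?

A: It is written `C[C:3]([O:1][C@@H:6](C(F)F)[CH:2]=[CH2:5])=[NH:4]>>C[C:3](=[O:1])[NH:4][CH2:5]/[CH:2]=[CH:6]/C(F)F`. As drawn, from left to right, this step is a [3,3]-sigmatropic rearrangement of an allylic imidate to an amide (the Overman type).

B: Which bonds change?

A: N4-C5 forms and O1-C6 breaks. C3-O1 and C6-C2 each rise to a double bond, while N4-C3 and C2-C5 each drop to a single bond. At the saddle point the reacting atoms form a ring of six atoms, in a chair.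

B: What did the forecaster make of the barrier from this?

A: The forecaster pictured the carbon-oxygen bond breaking ahead of bond making at nitrogen, with positive charge on the allyl fragment and negative charge on the imidate fragment. It reasoned that the difluoromethyl group on C6 would disfavor that positive charge by inductive withdrawal. The forecaster judged the acetimidate fragment a poor leaving partner next to more activated imidates. It expected a barrier above that of an unsubstituted allyl acetimidate.

B: And the energy of the whole step?

A: The forecaster reasoned that the amide carbonyl would outweigh the lost carbon-nitrogen double bond and the ether-type carbon-oxygen bond. It expected the new internal trans alkene to add some stabilization, and it expected the difluoromethyl group to forfeit a stabilizing contact with the oxygen lone pairs. The forecaster concluded that the step would be exothermic.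

B: So how high is the climb?

A: The setting, unless another is named: electronic energy, ωB97M-V/def2-TZVP//B3LYP-D3(BJ)/def2-SVP, the gas phase, with a barrier measured from the minimum at the reactant end of the path. The calculation gives a 41.8 kcal/mol barrier above the minimum at the reactant end of the path, in electronic energy at ωB97M-V/def2-TZVP//B3LYP-D3(BJ)/def2-SVP in the gas phase. The blind forecast of 30.0 kcal/mol for the barrier in electronic energy above the minimum at the reactant end of the path at ωB97M-V/def2-TZVP//B3LYP-D3(BJ)/def2-SVP in the gas phase lies 11.8 kcal/mol under the calculated value.

B: What happens once the vibrations enter?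

A: Zero-point energy brings a 40.5 kcal/mol barrier above the minimum at the reactant end of the path, in electronic energy with zero-point energy at ωB97M-V/def2-TZVP//B3LYP-D3(BJ)/def2-SVP in the gas phase. Thermal corrections then yield a 40.2 kcal/mol barrier above the minimum at the reactant end of the path, in enthalpy at ωB97M-V/def2-TZVP//B3LYP-D3(BJ)/def2-SVP in the gas phase.

B: And the free energy?

A: The free energy of activation is the climb from the reactant minimum to the saddle point once enthalpy and the temperature-weighted entropy are both counted. The harmonic treatment yields a 41.1 kcal/mol barrier above the minimum at the reactant end of the path, in free energy (harmonic, 1 atm) at ωB97M-V/def2-TZVP//B3LYP-D3(BJ)/def2-SVP in the gas phase.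

B: How do the low modes and the standard state enter?

A: Grimme's treatment of the low modes gives a 41.0 kcal/mol barrier above the minimum at the reactant end of the path, in free energy (low modes after Grimme, 1 atm) at ωB97M-V/def2-TZVP//B3LYP-D3(BJ)/def2-SVP in the gas phase. Changing the standard state leads to a 41.1 kcal/mol barrier above the minimum at the reactant end of the path, in free energy (harmonic, 1 M) at ωB97M-V/def2-TZVP//B3LYP-D3(BJ)/def2-SVP in the gas phase. With both changes the saddle point stands at a 41.0 kcal/mol barrier above the minimum at the reactant end of the path, in free energy (low modes after Grimme, 1 M) at ωB97M-V/def2-TZVP//B3LYP-D3(BJ)/def2-SVP in the gas phase.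

B: Now keep the geometries and change the method.

A: The barrier in electronic energy above the minimum at the reactant end of the path in the gas phase, always with the saddle point and the minima on both sides as optimised at B3LYP-D3(BJ)/def2-SVP, comes to 36.8 kcal/mol at B3LYP-D3(BJ)/def2-SVP, 35.6 kcal/mol at B3LYP-D3(BJ)/def2-TZVP, 43.0 kcal/mol at M06-2X/6-311+G(d,p), 41.2 kcal/mol at ωB97X-D/6-311+G(d,p) and 41.8 kcal/mol at ωB97M-V/def2-TZVP.

B: How does each compare with the level that made the geometries?

A: From B3LYP-D3(BJ)/def2-SVP to B3LYP-D3(BJ)/def2-TZVP//B3LYP-D3(BJ)/def2-SVP the barrier, counted from the minimum at the reactant end of the path, falls by 1.2 kcal/mol; both barriers are in electronic energy in the gas phase. From B3LYP-D3(BJ)/def2-SVP to M06-2X/6-311+G(d,p)//B3LYP-D3(BJ)/def2-SVP the barrier, counted from the minimum at the reactant end of the path, rises by 6.2 kcal/mol; both barriers are in electronic energy in the gas phase. From B3LYP-D3(BJ)/def2-SVP to ωB97X-D/6-311+G(d,p)//B3LYP-D3(BJ)/def2-SVP the barrier, counted from the minimum at the reactant end of the path, rises by 4.4 kcal/mol; both barriers are in electronic energy in the gas phase.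

B: Where does the step lead?

A: The geometry's own level gives a reaction energy that comes to -19.5 kcal/mol between the minima at the two ends of the path, in electronic energy at B3LYP-D3(BJ)/def2-SVP in the gas phase. The step ends with a reaction energy that comes to -16.9 kcal/mol between the minima at the two ends of the path, in electronic energy at ωB97M-V/def2-TZVP//B3LYP-D3(BJ)/def2-SVP in the gas phase. The blind forecast of -17.0 kcal/mol for the reaction energy in electronic energy between the minima at the two ends of the path at ωB97M-V/def2-TZVP//B3LYP-D3(BJ)/def2-SVP in the gas phase lies 0.1 kcal/mol under the calculated value and counts as a hit.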